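`Fc1c(F)c(F)c([C@@H:5]2O[CH2:7][CH:1]=[CH:9]2)c(F)c1F`

Right, structures before anything else. C5 carries H5 and the pentafluorophenyl group, and it is bonded to the ring oxygen and to C9. C7 stands on the other side of that oxygen and carries two hydrogens, one of them H7. C1 and C9 share the double bond of the five-membered ring, with C1 next to C7 and C9 next to C5.

Here is the step: `Fc1c(F)c(F)c([C@@H:5]2O[CH2:7][CH:1]=[CH:9]2)c(F)c1F>>Fc1c(F)c(F)c(-[c:5]2o[cH:7][cH:1][cH:9]2)c(F)c1F.[H][H]`.

The step drawn here, read from left to right, is a loss of dihydrogen from a five-membered ring (a 1,4-elimination across the ring).

Now I read off the changes. The H5-C5 bond breaks. The C7-H7 bond breaks. The H5-H7 bond forms. That makes two bonds lost and one new bond. In the ring, C5-C9 rises to a double bond. C1-C7 rises to a double bond as well. C9-C1 drops to a single bond. C5 keeps the pentafluorophenyl group throughout.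

I fix the geometries next. The saddle point and the minima on both sides were optimised at B3LYP-D3(BJ)/def2-SVP, and every other level is a single point on those geometries. Two questions are open. How high is this saddle point above the reactant? And how far does that number differ from level to level?

What follows is electronic energy at B3LYP-D3(BJ)/def2-SVP in the gas phase wherever nothing else is named, with each barrier counted from the reactant at its lowest located minimum.

I begin with the dispersion term on its own. At B3LYP-D3(BJ)/def2-SVP, in electronic energy, the D3(BJ) dispersion term moves the barrier, counted from the reactant at its lowest located minimum, by 0.6 kcal/mol, which counts as about the same. Now I change the basis set alone. In electronic energy in the gas phase, the change from B3LYP-D3(BJ)/def2-SVP to B3LYP-D3(BJ)/def2-TZVP//B3LYP-D3(BJ)/def2-SVP raises the barrier, counted from the reactant at its lowest located minimum, by 1.5 kcal/mol. Three further levels remain, each with its own functional, and I take them one at a time. Then in electronic energy in the gas phase, the change from B3LYP-D3(BJ)/def2-SVP to M06-2X/def2-TZVP//B3LYP-D3(BJ)/def2-SVP raises the barrier, counted from the reactant at its lowest located minimum, by 4.8 kcal/mol. Next, in electronic energy in the gas phase, the change from B3LYP-D3(BJ)/def2-SVP to PBE0-D3(BJ)/def2-TZVP//B3LYP-D3(BJ)/def2-SVP moves the barrier, counted from the reactant at its lowest located minimum, by 0.5 kcal/mol, which counts as about the same. And in electronic energy in the gas phase, the change from B3LYP-D3(BJ)/def2-SVP to ωB97X-D/def2-TZVP//B3LYP-D3(BJ)/def2-SVP raises the barrier, counted from the reactant at its lowest located minimum, by 4.5 kcal/mol.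

That settles the shifts. Now for the heights themselves, in the same order of levels. With the saddle point and the minima on both sides kept as optimised at B3LYP-D3(BJ)/def2-SVP, the barrier in electronic energy above the reactant at its lowest located minimum in the gas phase comes to 51.7 kcal/mol at B3LYP-D3(BJ)/def2-SVP, 52.3 kcal/mol at B3LYP/def2-SVP, 53.1 kcal/mol at B3LYP-D3(BJ)/def2-TZVP, 56.5 kcal/mol at M06-2X/def2-TZVP, 51.1 kcal/mol at PBE0-D3(BJ)/def2-TZVP and 56.2 kcal/mol at ωB97X-D/def2-TZVP.

One question is left: how far apart do the two sides of the step lie? I keep the same order. I start from a reaction energy of 10.3 kcal/mol in electronic energy between the separate, relaxed molecules of the two sides at B3LYP-D3(BJ)/def2-SVP in the gas phase. Next to it stands a reaction energy of 8.0 kcal/mol in electronic energy between the separate, relaxed molecules of the two sides at B3LYP/def2-SVP//B3LYP-D3(BJ)/def2-SVP in the gas phase. Then comes a reaction energy of 9.8 kcal/mol in electronic energy between the separate, relaxed molecules of the two sides at B3LYP-D3(BJ)/def2-TZVP//B3LYP-D3(BJ)/def2-SVP in the gas phase. The fourth entry is a reaction energy of 12.0 kcal/mol in electronic energy between the separate, relaxed molecules of the two sides at M06-2X/def2-TZVP//B3LYP-D3(BJ)/def2-SVP in the gas phase. The fifth is a reaction energy of 13.1 kcal/mol in electronic energy between the separate, relaxed molecules of the two sides at PBE0-D3(BJ)/def2-TZVP//B3LYP-D3(BJ)/def2-SVP in the gas phase. The sixth is a reaction energy of 13.8 kcal/mol in electronic energy between the separate, relaxed molecules of the two sides at ωB97X-D/def2-TZVP//B3LYP-D3(BJ)/def2-SVP in the gas phase.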